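What does the barrier of this step look like, and how far is it corrected?

The ring in which the bonds change at the saddle point has four atoms, and they come from this reaction: `C=C(C)[C:8](O)=[O:7].[H][H]>>C=C(C)[CH:8](O)[OH:7]`. Sorted by what happens to the bonds, this step stands with steps that start from two molecules, from a public data set, recomputed at one level, in which likewise a carbon-hydrogen bond forms, a hydrogen-oxygen bond forms, a hydrogen-hydrogen bond breaks and a carbon-oxygen double bond becomes a single bond. In the steps of one class the same bonds change and the same ones share an atom; the members have at most 9 non-hydrogen atoms.

The left-hand molecule, `C=C(C)[C:8](=[O:7])O`, is a carboxylic acid. Its carboxyl carbon, C8, carries a double bond to O7 and a single bond to a hydroxyl oxygen, and its fourth bond runs to an alkene carbon that also bears a methyl group and a double bond to a terminal methylene. The other molecule, `[H][H]`, is a hydrogen molecule: two atoms, Ha and Hb, joined by one single bond and bearing nothing else. On the acid, the reacting atoms are C8 and O7. The Ha-Hb bond breaks in this step. Hb ends up on C8, where the C8-Hb bond forms, and Ha ends up on O7, where the O7-Ha bond forms. C8-O7 drops to a single bond. The product, `C=C(C)[CH:8](O)[OH:7]`, is a geminal diol: C8 now bears Hb, O7, its original hydroxyl oxygen and the alkene carbon, and O7 now bears C8 and Ha as a new hydroxyl group.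

In this class two molecules meet at the saddle point; level, geometries and harmonic frequencies: B3LYP-D3(BJ)/def2-SVP; ideal gases, 298.15 K, 1 atm each; barriers count from the separated molecules. From electronic to Gibbs free energy a barrier adds three changes: zero-point energy, thermal enthalpy, and entropy times minus the temperature. This step's barrier goes from 74.9 kcal/mol in electronic energy to 83.4 kcal/mol in free energy: by +8.5 kcal/mol. +9.0 kcal/mol is the entropy term by itself: where two molecules moved and turned freely, one unit does so at the saddle point, and the rest has become vibration. Four in five of 44 counted steps of the class show a correction from +8.0 kcal/mol to +10.2 kcal/mol, median +8.9 kcal/mol; this step's correction lies inside that range. On a further step of the class add 8.9 kcal/mol to the electronic barrier and keep a margin of 1.3 kcal/mol: that held in at least four of five counted steps. Applied here the rule yields 83.8 kcal/mol, the calculation 83.4 kcal/mol; that leaves 0.4 kcal/mol, which is inside the margin.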